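I start with the drawing: `C[Se@:3](=[O:8])[CH:7]1CCC(C#N)(C#N)C[CH2:6]1>>C[Se:3][OH:8].N#CC1(C#N)CC[CH:7]=[CH:6]C1`. C7 is a ring carbon, and it carries Se3. Se3 bears a methyl group and holds O8 by a double bond. C6 is the ring neighbour of C7, and it holds H6. One ring carbon carries two cyano groups, and a single methylene separates that carbon from C6. The ring has six carbons. On the right I see one small selenium molecule with the former H6 on O8, and a ring with a double bond at C6-C7. So H6-O8 forms, H6-C6 breaks and C7-Se3 breaks. C6-C7 rises to a double bond, and Se3-O8 drops to a single bond. The reacting atoms H6, C6, C7, Se3 and O8 form a ring of five atoms at the transition state.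

The step drawn here, read from left to right, is a selenoxide syn elimination.

How hard should this be from the structures alone? The forecaster reasoned that O8 should be strongly basic and the C7-Se3 bond weak. It reasoned that a syn hydrogen would be available on the ring at small cost. The forecaster judged that the two cyano groups would have only a mild inductive effect, since neither was attached to C6 or C7. It expected a barrier typical of unactivated dialkyl compounds, with some cost from the five-membered geometry. The forecaster reasoned that the weak C7-Se3 bond and the H6-C6 bond would be repaid by the strong H6-O8 bond and the new carbon-carbon pi bond. It expected the release of a second molecule to help as well. It expected the step to release energy on balance, with the change at Se3-O8 tempering the gain.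

Now I fix my terms. The setting, unless another is named: electronic energy, ωB97M-V/def2-TZVP//B3LYP-D3(BJ)/def2-SVP, the gas phase, with a barrier measured from the reactant at its lowest located minimum.

I begin with the bare electronic climb, and the calculation gives a 28.9 kcal/mol barrier in electronic energy above the reactant at its lowest located minimum at ωB97M-V/def2-TZVP//B3LYP-D3(BJ)/def2-SVP in the gas phase. The blind forecast of 22.0 kcal/mol for the barrier in electronic energy above the reactant at its lowest located minimum at ωB97M-V/def2-TZVP//B3LYP-D3(BJ)/def2-SVP in the gas phase came out 6.9 kcal/mol too low.

I move to zero-point energy, and there I find a 25.0 kcal/mol barrier in electronic energy with zero-point energy above the reactant at its lowest located minimum at ωB97M-V/def2-TZVP//B3LYP-D3(BJ)/def2-SVP in the gas phase. Enthalpy comes next, with a 25.1 kcal/mol barrier in enthalpy above the reactant at its lowest located minimum at ωB97M-V/def2-TZVP//B3LYP-D3(BJ)/def2-SVP in the gas phase.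

The free energy of activation is the free-energy difference between the saddle point and the reactant, the quantity that enters a rate.

The harmonic treatment at one atmosphere yields a 24.3 kcal/mol barrier in free energy (harmonic, 1 atm) above the reactant at its lowest located minimum at ωB97M-V/def2-TZVP//B3LYP-D3(BJ)/def2-SVP in the gas phase. I switch to the low modes after Grimme and get a 24.7 kcal/mol barrier in free energy (low modes after Grimme, 1 atm) above the reactant at its lowest located minimum at ωB97M-V/def2-TZVP//B3LYP-D3(BJ)/def2-SVP in the gas phase. Then I change the standard state. The harmonic treatment now has a 24.3 kcal/mol barrier in free energy (harmonic, 1 M) above the reactant at its lowest located minimum at ωB97M-V/def2-TZVP//B3LYP-D3(BJ)/def2-SVP in the gas phase. The low modes after Grimme have a 24.7 kcal/mol barrier in free energy (low modes after Grimme, 1 M) above the reactant at its lowest located minimum at ωB97M-V/def2-TZVP//B3LYP-D3(BJ)/def2-SVP in the gas phase.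

Where does the step lead? The path has a reaction energy that comes to -9.2 kcal/mol in electronic energy between the minima at the two ends of the path at ωB97M-V/def2-TZVP//B3LYP-D3(BJ)/def2-SVP in the gas phase. I also note a reaction energy that comes to -12.7 kcal/mol in electronic energy between the minima at the two ends of the path at B3LYP-D3(BJ)/def2-SVP in the gas phase. The separated molecules have a reaction energy that comes to 1.2 kcal/mol in electronic energy between the separate, relaxed molecules of the two sides at ωB97M-V/def2-TZVP//B3LYP-D3(BJ)/def2-SVP in the gas phase. The blind forecast of -10.0 kcal/mol for the reaction energy in electronic energy between the separate, relaxed molecules of the two sides at ωB97M-V/def2-TZVP//B3LYP-D3(BJ)/def2-SVP in the gas phase came out 11.2 kcal/mol too low.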